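Both reactions start from the same six-membered ring, `CO[c:9]1c(=O)o[cH:7][cH:3][cH:6]1`, and both add an alkyne across that ring at the same two atoms: C9, the ring carbon that carries the methoxy group, and C7, the ring carbon bonded to the ring oxygen. C9 and C7 stand opposite each other in the ring. With the trifluoromethyl group the reaction is drawn as `CO[c:9]1c(=O)o[cH:7][cH:3][cH:6]1.FC(F)(F)[C:2]#[CH:1]>>CO[C@@:9]12C(=O)O[C@@H:7]([CH:3]=[CH:6]1)[C:2](C(F)(F)F)=[CH:1]2`, and with the methyl group as `CO[c:9]1c(=O)o[cH:7][cH:3][cH:6]1.C[C:2]#[CH:1]>>CO[C@@:9]12C(=O)O[C@@H:7]([CH:3]=[CH:6]1)[C:2](C)=[CH:1]2`. Two bonds form in the same step, C9-C1 and C7-C2, and the two alkyne carbons end up as a bridge between C9 and C7, still doubly bonded to each other. Within the old ring, C9-C6 drops to a single bond, C3-C7 drops to a single bond, and C6-C3 rises to a double bond.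

One thing differs: the group on C2, trifluoromethyl in the one reaction and methyl in the other. C2 is itself a reacting atom, and the group sits directly on it, next to C1, the other alkyne carbon. How high is the barrier with each group? What happens at the bond made on the substituted carbon, and what at the bond made on the other alkyne carbon? Where does each reaction end?

For the energies, energies are given in electronic energy at ωB97M-V/def2-TZVP//B3LYP-D3(BJ)/def2-SVP in the gas phase, unless something else is named, and a barrier is counted from the separated molecules. From the trifluoromethyl member to the methyl member the barrier in electronic energy above the separated molecules at ωB97M-V/def2-TZVP//B3LYP-D3(BJ)/def2-SVP in the gas phase goes up by 6.2 kcal/mol, from 17.9 kcal/mol to 24.1 kcal/mol. A second pair of energies comes with the optimised geometries: in the calculation, the barrier in electronic energy above the separated molecules at B3LYP-D3(BJ)/def2-SVP in the gas phase for the trifluoromethyl member, 12.5 kcal/mol, is lower than that for the methyl member, 19.2 kcal/mol.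

For the transition states, by bond order is meant the Wiberg bond order in the IAO basis, by charge the IAO charge, at B3LYP-D3(BJ)/def2-SVP. The transition state is early in both members. The group stands on C2. The next bond to ask about is C7-C2. The two members are about the same in the C7-C2 distance, the charge on C9 and the charge on C7, all at the transition state. The other new bond is C9-C1, and for this distance C9-C1 at the transition state of the methyl member, 2.29 Å, is shorter than that bond at the transition state of the trifluoromethyl member, 2.38 Å. Inside each member the two new bonds can be set side by side: C7-C2 at the transition state of the trifluoromethyl member, 2.14 Å, is shorter than C9-C1, 2.38 Å, and C9-C1 at the transition state of the methyl member, 2.29 Å, is longer than C7-C2, 2.16 Å. At the end of the step, the reaction energy in electronic energy between the separate, relaxed molecules of the two sides at ωB97M-V/def2-TZVP//B3LYP-D3(BJ)/def2-SVP in the gas phase for the trifluoromethyl member, -43.7 kcal/mol, is lower than that for the methyl member, -35.9 kcal/mol.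

The alkyne carbons remain. On the substituted carbon, the charge on C2 at the transition state of the trifluoromethyl member, -0.10 e, is more negative than that at the transition state of the methyl member, -0.02 e. On the carbon that bears hydrogen, the charge on C1 at the transition state of the trifluoromethyl member, -0.19 e, is more positive than that at the transition state of the methyl member, -0.24 e. Does the charge on C1 at the transition state go along with the barrier in this pair?

In this pair the lower barrier in electronic energy above the separated molecules at ωB97M-V/def2-TZVP//B3LYP-D3(BJ)/def2-SVP in the gas phase goes with the less negative charge on C1 at the transition state.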